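Look at the reaction as drawn, `CO[C:1]([O:3][CH2:6][C:5](CC(C)C)=[CH2:2])=[S:9]>>CO[C:1](=[O:3])[S:9][CH2:2][C:5](CC(C)C)=[CH2:6]`, and take the groups around the reacting atoms: C1 carries a methoxy group, and C5 carries an isobutyl group. As drawn, from left to right, this step is a [3,3] rearrangement of an O-allylic thiono compound to the S-allylic thiolo compound, drawn as one step. What is the molecule on the left? You have a central carbon, C1, joined by single bonds to the methoxy oxygen and to O3, and by a double bond to the sulfur atom S9. O3 is bonded to the methylene carbon C6, C6 is bonded to C5, and C5 holds a double bond to the terminal methylene carbon C2. And the molecule on the right? Here C1 is a carbonyl carbon with O3 as its oxygen, joined by single bonds to the methoxy oxygen and to S9. S9 is bonded to the methylene carbon C2, C2 is bonded to C5, and C5 holds a double bond to the terminal methylene carbon C6. Which bonds are new on the product side, and which are gone? S9-C2 forms, and O3-C6 breaks. C1-O3 rises to a double bond, and S9-C1 drops to a single bond. C6-C5 rises to a double bond, and C5-C2 drops to a single bond.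

The two levels differ in how the energy is computed, not in the structures: the geometries are those of B3LYP-D3(BJ)/def2-SVP; reaction energies are differences between the reactant and the product, each at its lowest located minimum; the comparison is of electronic energies in the gas phase. This step's reaction energy is -15.3 kcal/mol at B3LYP-D3(BJ)/def2-SVP and -17.8 kcal/mol at B3LYP-D3(BJ)/def2-TZVP: the reaction energy shifts by -2.5 kcal/mol. Among the 367 steps counted for this class, the shift has a median of -2.3 kcal/mol, eight of ten from -2.7 kcal/mol to -1.8 kcal/mol; this step, one of those counted, lies inside that span. As to a further step of the class, the reaction energy at B3LYP-D3(BJ)/def2-TZVP is estimated as the one at B3LYP-D3(BJ)/def2-SVP less 2.3 kcal/mol, usually to within 0.5 kcal/mol, as far as that span reaches from the median; what the margin covers is the shift's spread among the counted steps, not the error of either level. On this step: -15.3 kcal/mol less 2.3 kcal/mol gives -17.6 kcal/mol; the value computed at B3LYP-D3(BJ)/def2-TZVP is -17.8 kcal/mol, a gap of 0.2 kcal/mol, inside the margin; if the 2.3 kcal/mol is left out, the gap comes to 2.5 kcal/mol.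

How often such an estimate holds was counted on some computed cases of the class; for further cases it may hold less often.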